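`COc1ccc([N+:6]([BH3-:4])=[CH2:9])cc1>>COc1ccc([N:6]([BH2:4])[CH3:9])cc1`

`FC(F)(F)[N+:6]([BH3-:4])=[CH2:9]>>FC(F)(F)[N:6]([BH2:4])[CH3:9]`

Read from left to right, both reactions drawn here are of one class: each is a hydride shift from boron to carbon in the Lewis adduct of a borane and an imine.

Both reactions share one reacting core: N6 carries a positive formal charge and a double bond to the methylene carbon C9, and a single bond joins it to B4, a boron with a negative formal charge and three hydrogens, of which H4 is the one that shifts. In the 4-methoxyphenyl member and in the trifluoromethyl member alike, H4 passes from B4 to C9 in the same step: the H4-C9 bond forms, B4-H4 breaks, and C9-N6 drops to a single bond. The one group that is changed is the third substituent on N6. In the 4-methoxyphenyl member it is a benzene ring joined to N6 through a ring carbon, with a methoxy group at the para position; in the trifluoromethyl member it is a carbon bearing three fluorines. This group stands on N6, an end of C9-N6, and N6 is the neighbour of both B4 and C9; the group itself forms and breaks no bond. Each product is neutral as drawn: N6 bears a methyl group built from C9 and the former H4, the boron B4 with two hydrogens, and the varied group unchanged.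

Each structure is optimised at B3LYP-D3(BJ)/def2-SVP, and the harmonic frequencies are computed on it at the same level; both members' barriers are counted from the reactant at its lowest located minimum; all barriers here come from one level, B3LYP-D3(BJ)/def2-SVP, in the gas phase; a gap is called only where it is larger than 1.0 kcal/mol; zero-point-corrected means that the zero-point energy of the harmonic vibrations is added to the electronic energy.

In electronic energy one finds a barrier of 28.0 kcal/mol for the 4-methoxyphenyl member and of 21.5 kcal/mol for the trifluoromethyl member; the trifluoromethyl member's is the lower by 6.5 kcal/mol.

In the zero-point-corrected energy, the 4-methoxyphenyl member has a barrier of 26.4 kcal/mol and the trifluoromethyl member one of 20.3 kcal/mol; the trifluoromethyl member's is the lower by 6.1 kcal/mol.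

With the change of the kind of energy the 4-methoxyphenyl member's barrier moves by -1.6 kcal/mol and the trifluoromethyl member's by -1.2 kcal/mol; the gap between the two, counted as the trifluoromethyl member's barrier less the 4-methoxyphenyl member's, changes from -6.5 kcal/mol to -6.1 kcal/mol, by 0.4 kcal/mol.

With 115 pairs of 80 reactions of this class counted, a gap moves by 0.3 kcal/mol in the median where a barrier moves by 1.3 kcal/mol (sizes alone), and by 0.4 kcal/mol or less in eight pairs of ten; of the 75 pairs whose gap is called in electronic energy, the order is kept in the zero-point-corrected energy by 72, turned round by none and too close to call for 3; this pair is one of those counted.

Turning to a further pair of the class, carry the gap over from electronic energy to the zero-point-corrected energy unchanged and allow 0.4 kcal/mol, which covers eight cases of ten; a barrier by itself moves by 1.3 kcal/mol in the median, at least twice as far as a gap (0.3 kcal/mol); these numbers leave aside how near the harmonic treatment comes to the truth.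

With 0.4 kcal/mol, the move of this pair's gap lies within the 0.4 kcal/mol that eight of ten keep; and the order stands: the lower barrier is the trifluoromethyl member's in electronic energy and in the zero-point-corrected energy.

How often such an estimate holds was counted on some computed cases of the class; for further cases it may hold less often.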